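I start at the reactant end. Two molecules stand there, and I read them atom by atom. One partner is `C[C:4]#[N+:7][O-:6]`. Its chain runs from a methyl group to C4, from C4 to N7, and from N7 to O6. C4-N7 is drawn as a triple bond. N7 carries a formal plus charge and O6 a formal minus charge. C4 and O6 are the two ends of that chain of three atoms, and N7 stands between them. The other partner is `CCO[C:3]#[CH:2]`. C2 is a terminal carbon with one hydrogen. C3 is joined to C2 by a triple bond. C3 also carries the ethoxy group through its oxygen.

The right side of the drawing is `CCO[c:3]1[c:4](C)[n:7][o:6][cH:2]1`. I trace its ring. C3 is bonded to C4, C4 to N7, N7 to O6, O6 to C2, and C2 back to C3. That makes a ring of five atoms. Three of them come from one partner and two from the other. The ethoxy group stays on C3 and the methyl group stays on C4. No formal charge remains in this drawing. So two bonds form: C4-C3 and O6-C2. C4-N7 goes from triple to double in the drawing, and C3-C2 does the same.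

The step drawn here, read from left to right, is a 1,3-dipolar cycloaddition of a nitrile oxide to an alkyne.

I fix my terms now. Energies are given in electronic energy at B3LYP-D3(BJ)/def2-SVP in the gas phase and a barrier is counted from the complex of the two partners, unless something else is named. The charges are IAO charges and the bond orders are of Wiberg's kind, in the IAO basis.

Two gaps have to close, C4 to C3 and O6 to C2. I take those two distances now. 3% into the stretch of the path in which the bonds change, the electronic energy at B3LYP-D3(BJ)/def2-SVP in the gas phase stands at 12.2 kcal/mol above the complex of the two partners; C4-C3 is 2.47 Å long (bond order 0.08), O6-C2 is 2.52 Å long (0.07).

Where does the transition state lie? The transition state is reached at 23% of the stretch of the path in which the bonds change.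

How high does it stand? The calculation gives a 16.5 kcal/mol barrier in electronic energy above the complex of the two partners at B3LYP-D3(BJ)/def2-SVP in the gas phase. Beside it stands a 19.7 kcal/mol barrier in electronic energy above the complex of the two partners at ωB97M-V/def2-TZVP//B3LYP-D3(BJ)/def2-SVP in the gas phase.

How much of their change in bond order have the two forming bonds made at the transition state? At the transition state the two forming bonds stand, on average, at 20% of their change in bond order; under 40% counts as early and over 60% as late, so it is early; the per cent of the stretch measures something else, the place on the way.

The path has a single stage.

Now I return to C4-C3 and O6-C2, and I commit to reading them once more. 97% into the stretch of the path in which the bonds change, the electronic energy at B3LYP-D3(BJ)/def2-SVP in the gas phase stands at 63.0 kcal/mol below the complex of the two partners; C4-C3 is 1.47 Å long (bond order 1.12), O6-C2 is 1.51 Å long (1.02). The path goes on beyond the point at 97% of that stretch: the energy there is still 15.0 kcal/mol above the minimum at the product end of the path. For the step as a whole, the calculation gives a reaction energy of -78.0 kcal/mol in electronic energy between the minima at the two ends of the path at B3LYP-D3(BJ)/def2-SVP in the gas phase.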